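I start with what is drawn. The reactant is `[H]/N=[C:1](\N)[O:8]/[C:7](O)=[N:5]/C`. C1 carries an imine nitrogen, an amino group and O8. O8 bridges C1 and C7. C7 carries a hydroxyl group and is double-bonded to N5. N5 carries a methyl group.

Now the product, `[H]/N=[C:1](\N)[N:5](C)[C:7](O)=[O:8]`. C1 keeps its imine nitrogen and its amino group. It now sits on N5. So the amidine carbon moves from oxygen to nitrogen. I list the bonds. C1-N5 forms. C1-O8 breaks. C7-O8 rises to a double bond. C7-N5 drops to a single bond. N5 keeps its methyl group throughout, and C7 keeps its hydroxyl group.

What does the saddle point look like? The atoms involved are C1, O8, C7 and N5. At the saddle point the reacting atoms form a ring of four atoms. The saddle point and the minima on both sides were optimised at B3LYP-D3(BJ)/def2-SVP. Every other level is a single point on those geometries.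

Here is what is open. How high is the barrier? How does the number differ between these levels? I need a convention before any energy: what follows is electronic energy at B3LYP-D3(BJ)/def2-SVP in the gas phase wherever nothing else is named, with each barrier counted from the minimum at the reactant end of the path.

I take the shifts before the barriers. The dispersion term is one thing to ask about: at B3LYP-D3(BJ)/def2-SVP, in electronic energy, the D3(BJ) dispersion term moves the barrier, counted from the minimum at the reactant end of the path, by 0.6 kcal/mol, which counts as about the same. Next I go to another level with another basis set. There, set against B3LYP-D3(BJ)/def2-SVP, M06-2X/def2-TZVP//B3LYP-D3(BJ)/def2-SVP raises the barrier, counted from the minimum at the reactant end of the path, by 2.8 kcal/mol, both in electronic energy in the gas phase. One level remains. For it, set against B3LYP-D3(BJ)/def2-SVP, ωB97M-V/def2-TZVP//B3LYP-D3(BJ)/def2-SVP moves the barrier, counted from the minimum at the reactant end of the path, by 0.1 kcal/mol, which counts as about the same, both in electronic energy in the gas phase.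

Now the barriers themselves, in that order of levels. The geometry's own level gives a barrier of 37.2 kcal/mol in electronic energy above the minimum at the reactant end of the path at B3LYP-D3(BJ)/def2-SVP in the gas phase. With the dispersion term left out, I get a barrier of 37.8 kcal/mol in electronic energy above the minimum at the reactant end of the path at B3LYP/def2-SVP//B3LYP-D3(BJ)/def2-SVP in the gas phase. The next single point yields a barrier of 39.9 kcal/mol in electronic energy above the minimum at the reactant end of the path at M06-2X/def2-TZVP//B3LYP-D3(BJ)/def2-SVP in the gas phase. The remaining single point has a barrier of 37.0 kcal/mol in electronic energy above the minimum at the reactant end of the path at ωB97M-V/def2-TZVP//B3LYP-D3(BJ)/def2-SVP in the gas phase.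

What about the energy between the two ends of the path? I go through the same levels again. The calculation finds a reaction energy in electronic energy between the minima at the two ends of the path at B3LYP-D3(BJ)/def2-SVP in the gas phase that comes to -28.8 kcal/mol. Then comes a reaction energy in electronic energy between the minima at the two ends of the path at B3LYP/def2-SVP//B3LYP-D3(BJ)/def2-SVP in the gas phase that comes to -27.5 kcal/mol. After that stands a reaction energy in electronic energy between the minima at the two ends of the path at M06-2X/def2-TZVP//B3LYP-D3(BJ)/def2-SVP in the gas phase that comes to -26.7 kcal/mol. I close the list with a reaction energy in electronic energy between the minima at the two ends of the path at ωB97M-V/def2-TZVP//B3LYP-D3(BJ)/def2-SVP in the gas phase that comes to -27.6 kcal/mol.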